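The forecaster could see the two drawn structures, the list of bonds that change, and the level and medium asked for; it saw no number of the calculation. The reactant `C[C:3](=[O:2])[C@@:5](C)(O)[O:7]N` is a ketone whose carbonyl carbon C3 carries a methyl group and is joined to C5. C5 in turn bears a methyl group, a hydroxyl group and the aminooxy oxygen O7. In the product `C[C@@:3]1([O:7]N)[O:2][C@@:5]1(C)O` the oxygen O7, with its amino group, stands on C3, and the former carbonyl oxygen O2 bridges C3 and C5 in a ring of three atoms. Read off the drawings, C5-O7 breaks, C3-O7 forms, and C5-O2 forms and closes the small ring. C3-O2 drops to a single bond. The four reacting atoms C3, O2, C5 and O7 make up the ring of the transition state.

From these structures the forecaster reasoned that giving up a carbonyl double bond for a three-membered ring should place the product above the reactant in energy. It reasoned that the transition state would have to carry a large part of that cost. The forecaster pictured O7 bridging the two carbons while O2 swings in, and it expected this distorted arrangement around two carbons bearing methyl groups to add to the climb. The forecaster thought that the amino group on O7 might ease the bridging, but it expected no great help from that. For the geometry, the forecaster assumed that a migrating oxygen would sit roughly evenly between the two carbons, with the breaking bond expected to be somewhat the shorter of the two. The forecaster argued that a transition state on the way to a product of higher energy should look like that product, so it expected a late saddle point.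

The calculation locates one saddle point for the step, with a single imaginary frequency of 224i cm-1. Its geometry shows 1.54 Å for C3-O7 and 2.25 Å for C5-O2 and 2.30 Å for C5-O7 at the transition state. For reference, the calculation gives C5-O7 measuring 1.44 Å at the reactant end of the path, and at the other end it gives C3-O7 measuring 1.39 Å at the product end of the path and C5-O2 measuring 1.45 Å. How far each bond has come needs a convention: the charges are IAO charges and the bond orders are of Wiberg's kind, in the IAO basis, at B3LYP-D3(BJ)/def2-SVP. For the migrating oxygen, C5-O7 stands at 87% of its change in bond order at the transition state, and C3-O7 stands at 72% of its change in bond order. For the ring closure, C5-O2 stands at 18% of its change in bond order. The carbonyl bond retains a bond order of 1.29 for C3-O2. The oxygen O2 carries -0.39 e on O2 at the reactant end of the path and -0.65 e on O2 at the transition state. As for the sequence, along the path C5-O2 lags behind C5-O7, and along the path C3-O7 changes before C5-O2. Over the whole set, on average the three forming and breaking bonds stand at 59% of their change in bond order at the transition state. Along the path the bonds change in one stage.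

The energies come next, and their convention is stated once: unless something else is named, an energy here is an electronic energy at ωB97M-V/def2-TZVP on geometries from B3LYP-D3(BJ)/def2-SVP in the gas phase, and a barrier is counted from the minimum at the reactant end of the path. The calculation gives a reaction energy of 18.0 kcal/mol in electronic energy between the minima at the two ends of the path at ωB97M-V/def2-TZVP//B3LYP-D3(BJ)/def2-SVP in the gas phase. For the climb, the same saddle point gives a barrier in electronic energy above the minimum at the reactant end of the path in the gas phase of 47.1 kcal/mol at B3LYP-D3(BJ)/def2-SVP, 52.5 kcal/mol at M06-2X/def2-TZVP and 50.1 kcal/mol at ωB97M-V/def2-TZVP.

The verdicts can now be taken item by item. On the barrier: the blind forecast of 48.0 kcal/mol for the barrier in electronic energy above the minimum at the reactant end of the path at ωB97M-V/def2-TZVP//B3LYP-D3(BJ)/def2-SVP in the gas phase came out 2.1 kcal/mol too low. On the forming bond of the migrating oxygen: the blind forecast of 2.00 Å for C3-O7 at the transition state came out 0.46 Å too long. On the breaking bond: the forecast of 1.95 Å for C5-O7 came out 0.35 Å too short. On the position of the saddle point along the path: the blind forecast that the transition state would be late does not hold: the saddle point is central.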